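The bonds to make in `C1CC[C:7](=[CH2:8])[C:3](=[CH2:9])C1.c1ccc([CH:5]=[S:6])cc1>>c1ccc([C@H:5]2[CH2:9][C:3]3=[C:7](CCCC3)[CH2:8][S:6]2)cc1` are C9-C5 and C8-S6. As drawn, from left to right, this step is a hetero-Diels-Alder reaction of a diene with a thiocarbonyl compound. Partner A is `[CH2:9]=[C:3]1CCCC[C:7]1=[CH2:8]`, which bears C3, C7, C8 and C9, and partner B is `[S:6]=[CH:5]c1ccccc1`, which bears C5 and S6. Reading across the arrow, C5-S6 drops to a single bond, C9-C3 and C7-C8 drop to single bonds as well, and C3-C7 rises to a double bond. C3 and C7 are neighbours in the cyclohexane ring of partner A, and each carries a methylene end, C9 on C3 and C8 on C7. In partner B, C5 carries the phenyl group and one hydrogen, and S6 carries nothing else. The new ring has six atoms, C9, C5, S6, C8, C7 and C3, and it shares C3-C7 with the old cyclohexane ring. One new bond joins carbon to carbon and the other joins carbon to sulfur, so the two ends of the new ring are of different kinds.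

Does that difference show at the saddle point? Does one new bond run ahead, or do both grow at one pace? Which partner hands over electrons, and what does it cost to pull each partner into shape? How high is the climb, and where does the step end?

Start with the geometry. The transition state is endo, with the reacting atoms in a ring of six. The optimised saddle point has lengths of 2.33 Å for C9-C5 and 2.50 Å for C8-S6 at the transition state. For scale, the finished product has C9-C5 measuring 1.55 Å at the product end of the path and C8-S6 measuring 1.86 Å. A carbon-carbon contact and a carbon-sulfur contact are different kinds of bond, so the next yardstick is a different one. Bond orders are Wiberg bond orders in the IAO basis and charges are IAO charges, at B3LYP-D3(BJ)/def2-SVP. At the saddle point the calculation has a C9-C5 bond order of 0.31 at the transition state and a C8-S6 bond order of 0.34. In terms of progress, C9-C5 has made 31% of its change in bond order, and C8-S6 has made 35% of its change in bond order. C8-S6 and C9-C5 are about equally far along at the transition state, and the structure carries a synchronicity of 0.95 at the transition state. The old framework is on the move too, with a C5-S6 bond order of 1.48 at the transition state and a C3-C7 bond order of 1.27.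

Where does this put the saddle point between the two ends? The two forming bonds have made 33% of their change in bond order on average, and this is an early transition state.

Now the electrons. Partner A has given up 0.17 e of charge at the transition state, and partner B has taken up 0.17 e of charge at the transition state. On the orbital side, the gap from the HOMO of partner A to the LUMO of partner B at B3LYP-D3(BJ)/def2-SVP, 3.7 eV, is smaller than the gap from the HOMO of partner B to the LUMO of partner A at B3LYP-D3(BJ)/def2-SVP, 5.6 eV.

Energy comes next. Energies are given in free energy (low modes after Grimme, 1 M) at ωB97M-V/def2-TZVP//B3LYP-D3(BJ)/def2-SVP in the gas phase and a barrier is counted from the separated molecules, unless something else is named. What does the bending cost? The electronic distortion energy of partner A at B3LYP-D3(BJ)/def2-SVP in the gas phase, 15.5 kcal/mol, is larger than that of partner B, 4.3 kcal/mol. Set against that cost stands an electronic interaction energy of -20.1 kcal/mol between the two distorted partners at the transition state at B3LYP-D3(BJ)/def2-SVP in the gas phase.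

How high is the climb, then? The calculation gives a barrier that comes to 19.8 kcal/mol in free energy (low modes after Grimme, 1 M) above the separated molecules at ωB97M-V/def2-TZVP//B3LYP-D3(BJ)/def2-SVP in the gas phase. And where does the step end? The step closes with a reaction energy that comes to -25.4 kcal/mol in free energy (low modes after Grimme, 1 M) between the separate, relaxed molecules of the two sides at ωB97M-V/def2-TZVP//B3LYP-D3(BJ)/def2-SVP in the gas phase.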